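The step as drawn is `[N-:9]=[N+:5]=[O:6].CC(C)(C)[CH:7]=[CH2:8]>>CC(C)(C)[C@H:7]1[N:9]=[N:5][O:6][CH2:8]1`. A tert-butyl group sits on C7, which also carries one hydrogen; next to it, C8 is a methylene end bearing two hydrogens. The step drawn here, read from left to right, is a 1,3-dipolar cycloaddition of nitrous oxide to an alkene. In `[N-:9]=[N+:5]=[O:6]` the chain runs N9, N5, O6, with a formal negative charge on the terminal N9 and a formal positive charge on the central N5. In `CC(C)(C)[CH:7]=[CH2:8]` the double bond is C8-C7. Two bonds form in the step: O6-C8 joins the oxygen end of the chain to the methylene end, and N9-C7 joins the nitrogen end to the substituted carbon. O6-N5 drops to a single bond, and C8-C7 drops to a single bond. The product `CC(C)(C)[C@H:7]1[N:9]=[N:5][O:6][CH2:8]1` is a ring of five atoms free of formal charges, in which C7 now bears N9 beside the tert-butyl group and C8 bears O6. Geometries from B3LYP-D3(BJ)/def2-SVP; on them electronic energies in the gas phase, barriers from the separated molecules. 31.9 kcal/mol at M06-2X/def2-TZVP, 29.1 kcal/mol at ωB97M-V/def2-TZVP: this step's barrier moves by -2.8 kcal/mol between the two. In its class 284 steps are computed alike, median move -2.9 kcal/mol; eight of ten are found in the span from -3.3 kcal/mol to -2.6 kcal/mol: this step lies inside that span. The ωB97M-V/def2-TZVP barrier of a next step computed alike is estimated from its M06-2X/def2-TZVP barrier by adding the class's median, and 0.4 kcal/mol is the allowance: for eight of ten or more of the counted steps the allowance was enough. This step's own barriers, 31.9 kcal/mol at M06-2X/def2-TZVP and 29.1 kcal/mol at ωB97M-V/def2-TZVP, differ by 2.8 kcal/mol; after the median is added the sum, 29.0 kcal/mol, stands 0.1 kcal/mol away, within the allowance. The 284 steps counted include this step.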